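In `C[SiH:7](C)[CH2:5][C:1](c1c(F)c(F)c(F)c(F)c1F)=[O:6]>>C[SiH:7](C)[O:6][C:1](c1c(F)c(F)c(F)c(F)c1F)=[CH2:5]`, the bond to be made is Si7-O6 and the bond to be broken is Si7-C5. The step drawn here, read from left to right, is a 1,3-shift of a silyl group from carbon to oxygen. The reactant is a ketone: C1 carries the carbonyl oxygen O6, the methylene carbon C5 and a pentafluorophenyl group. C5 bears two hydrogens and is bonded to both C1 and Si7. Si7 bears two methyl groups and one hydrogen, and C5 is its fourth neighbour. In the reactant, O6 has C1 as its sole neighbour. The pentafluorophenyl ring has six carbons, five of which bear a fluorine atom; the sixth is joined to C1. Reactant and product are isomers, with the same atoms on both sides, and neither structure carries a formal charge. Two other bonds change in the same step: C5-C1 rises to a double bond and C1-O6 drops to a single bond. The product is a silyl enol ether. Its new Si7-O6 bond makes O6 the link between C1 and Si7, and Si7 now bears O6 in the place of C5, beside its two methyl groups and its hydrogen. C5 is now a methylene end, doubly bonded to C1 and bearing its two hydrogens, while C1 bears O6, C5 and the pentafluorophenyl group. Barriers from the reactant at its lowest located minimum, in electronic energy, in the gas phase, on geometries optimised at B3LYP-D3(BJ)/def2-SVP. From M06-2X/def2-TZVP to ωB97M-V/def2-TZVP this step's barrier goes from 33.0 kcal/mol to 33.1 kcal/mol: by +0.1 kcal/mol. Of its class 118 steps are computed alike: for them that move has a median of -0.6 kcal/mol, and eight of ten lie between -0.9 kcal/mol and -0.4 kcal/mol: this step lies over the upper end of that span. In eight of ten or more of these steps the class's median, added to the barrier at M06-2X/def2-TZVP, gave the barrier at ωB97M-V/def2-TZVP to within 0.3 kcal/mol: on a next step of the class computed alike allow for that much. On this step itself 33.0 kcal/mol with the median added gives 32.4 kcal/mol, 0.7 kcal/mol from the 33.1 kcal/mol at ωB97M-V/def2-TZVP: outside that allowance; taken as it is, the barrier at M06-2X/def2-TZVP misses that at ωB97M-V/def2-TZVP by 0.1 kcal/mol; this step is one of the 118 steps counted.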